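Start with the drawing: `CC[S@@:6](=O)[O:5][CH2:1][C:8]#[C:9]COC>>CC[S@@:6](=O)(=[O:5])[C:9](COC)=[C:8]=[CH2:1]`. As drawn, from left to right, this step is a [2,3] rearrangement of a propargyl sulfinate to an allenyl sulfone.

In the reactant, sulfur S6 carries an ethyl group and an oxygen joined by a double bond, and its third partner is O5. O5 links S6 to C1, a methylene carbon, and C1 is joined to C8 of the alkyne. The other alkyne carbon, C9, carries a methoxymethyl group. In the product, S6 carries the ethyl group, two doubly bonded oxygens and C9. C9 also holds the methoxymethyl group and a double bond to C8, and C8 has a second double bond to C1, a methylene end, which makes an allene of C9, C8 and C1. The C9-S6 bond forms and the C1-O5 bond breaks. C8-C1 rises to a double bond, and O5-S6 rises to a double bond. C9-C8 is a triple bond in the reactant and a double bond in the product. At the saddle point, the reacting atoms S6, O5, C1, C8 and C9 form a ring of five atoms.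

Barriers are heights above the reactant at its lowest located minimum; all barriers rest on electronic energies from B3LYP-D3(BJ)/def2-SVP; the structures are the gas-phase ones throughout, and a solvent model is laid on them in single-point calculations. For this step the calculation gives a barrier of 29.4 kcal/mol in the gas phase and of 27.6 kcal/mol in a conductor-like polarizable continuum model of acetonitrile; that makes a shift of -1.8 kcal/mol. With 79 steps of this class counted, a median shift of -1.9 kcal/mol is found, and a span of -3.1 kcal/mol to -1.3 kcal/mol for eight of ten; this step, itself counted, lies within that span. For a further step that belongs to this class, to get the barrier in the conductor-like model of acetonitrile, take 1.9 kcal/mol off the one in the gas phase, plus or minus 1.2 kcal/mol, the farthest that the span runs from its median; the margin is on the shift alone, not on how true the continuum model is; the margin of this class is larger than half of its median shift (1.2 kcal/mol against 1.9 kcal/mol): in eight of ten counted steps the barrier shifts the same way, by -3.1 kcal/mol at one end and -1.3 kcal/mol at the other. Carried out on this step, the rule gives 29.4 kcal/mol less 1.9 kcal/mol, that is 27.5 kcal/mol; computed in the conductor-like model of acetonitrile, the barrier is 27.6 kcal/mol, so that 0.1 kcal/mol lies between the two, inside the margin; without the 1.9 kcal/mol of the rule the gap is 1.8 kcal/mol. The def2-SVP basis is too small for the bonds of oxidised sulfur. With the geometries unchanged, a better level, ωB97M-V/def2-TZVP, gives this step a gas-phase barrier of 23.4 kcal/mol.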